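Let us put the two partners on the board and read them slowly. Here is the step as drawn: `C[O:4][C:7]Cc1cccc(F)c1.C[SiH3:3]>>C[O:4][C@@H:7](Cc1cccc(F)c1)[SiH2:3]C`. Take the left-hand partner first. Its reacting atom is C7, and C7 carries two groups: the methoxy group through O4, and a methylene that leads on to a benzene ring with a fluorine in the meta position. C7 holds no hydrogen in this drawing. The other partner is small: one silicon atom, Si3, with a methyl group and three hydrogens on it. We will call one of those hydrogens H3. On the right of the arrow C7 has four neighbours, namely O4, the methylene carbon, Si3 and the former H3, and Si3 keeps its methyl group and two hydrogens. So C7-Si3 forms, C7-H3 forms, and Si3-H3 breaks. The ring with its fluorine is drawn alike on both sides of the arrow, and so is the methyl group on Si3.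

The step drawn here, read from left to right, is an insertion of a singlet carbene into the Si-H bond of a hydrosilane. The path runs in one stage.

We fix our terms now. What follows is electronic energy at B3LYP-D3(BJ)/def2-SVP in the gas phase wherever nothing else is named, with each barrier counted from the complex of the two partners. By bond order is meant the Wiberg bond order in the IAO basis, by charge the IAO charge.

Three questions stand on the board, and we take them one at a time. Where on the way does the transition state lie? The transition state comes at 51% of the stretch of the path in which the bonds change.

C7 is the atom at which both new bonds end. Watching C7, Si3 and H3, we find that 50% into the stretch of the path in which the bonds change, the electronic energy at B3LYP-D3(BJ)/def2-SVP in the gas phase stands at 2.6 kcal/mol above the complex of the two partners; C7-Si3 is 2.35 Å long (bond order 0.32), C7-H3 is 2.07 Å long (0.14), Si3-H3 is 1.53 Å long (0.78).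

How high is the barrier for this step? The calculation finds a 2.6 kcal/mol barrier in electronic energy above the complex of the two partners at B3LYP-D3(BJ)/def2-SVP in the gas phase. Beside it stands a 3.3 kcal/mol barrier in electronic energy above the complex of the two partners at ωB97M-V/def2-TZVP//B3LYP-D3(BJ)/def2-SVP in the gas phase.

How far have the bond changes come at the transition state? Judged by how far the bond changes have come at the transition state, 24% on average (under 40% early, over 60% late), the transition state is early; the per cent of the stretch says where it lies on the way, which is another measure.

Our eyes now go to H3, bound to Si3 on the left of the arrow and to C7 on the right. 73% into the stretch of the path in which the bonds change, the electronic energy at B3LYP-D3(BJ)/def2-SVP in the gas phase stands at 0.1 kcal/mol below the complex of the two partners; C7-Si3 is 2.09 Å long (bond order 0.56), C7-H3 is 1.67 Å long (0.40), Si3-H3 is 1.64 Å long (0.49).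

At 73% of that stretch the path is not yet at its end: the energy there lies 67.4 kcal/mol above the minimum at the product end of the path. The step as a whole has a -67.5 kcal/mol reaction energy in electronic energy between the minima at the two ends of the path at B3LYP-D3(BJ)/def2-SVP in the gas phase.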